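How high is the barrier of this step, and how much does that number depend on the level of theory I choose?

Look at the step as drawn, `Cl[C:3]1=[CH:1]C[CH:9]=[CH:6]1.C/[N:7]=[CH:4]/C1CC1>>C[N:7]1[C@@H:9]2C[C@@H:1]([C:3](Cl)=[CH:6]2)[C@H:4]1C1CC1`, and begin with the groups on the reacting atoms. The five-membered ring carries a chlorine on C3, and C3 is bonded to C1, one of the two ring atoms that take up a new bond. The other one, C9, bears one hydrogen, and a methylene group links C1 and C9. In the partner, C4 bears the cyclopropyl group and one hydrogen, while N7 bears the methyl group. The two new bonds are C1-C4 and C9-N7. C4-N7 drops to a single bond, C1-C3 drops to a single bond, C6-C9 drops to a single bond, and C3-C6 rises to a double bond. The step drawn here, read from left to right, is a hetero-Diels-Alder reaction of a diene with a heterodienophile. At the saddle point the reacting atoms form a ring of six atoms, and the transition state is endo.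

The saddle point and the minima on both sides were optimised at B3LYP-D3(BJ)/def2-SVP in the gas phase. Every other level is a single point on those geometries. So four questions are open. How high is the barrier at the level of the geometry? What barrier does each other level give? What reaction energy does each level give? And how far does each barrier stand from the first one?

One convention comes here: what follows is electronic energy at B3LYP-D3(BJ)/def2-SVP in the gas phase, with each barrier counted from the separated molecules, wherever nothing else is named. The calculation arrives at a barrier that comes to 21.9 kcal/mol in electronic energy above the separated molecules at B3LYP-D3(BJ)/def2-SVP in the gas phase. I will take the single points in this order: B3LYP/6-31G(d), PBE0-D3(BJ)/def2-TZVP, M06-2X/6-31G(d), ωB97X-D/def2-SVP, ωB97M-V/def2-TZVP. The series opens with a barrier that comes to 34.0 kcal/mol in electronic energy above the separated molecules at B3LYP/6-31G(d)//B3LYP-D3(BJ)/def2-SVP in the gas phase. Next stands a barrier that comes to 23.4 kcal/mol in electronic energy above the separated molecules at PBE0-D3(BJ)/def2-TZVP//B3LYP-D3(BJ)/def2-SVP in the gas phase. The third single point yields a barrier that comes to 23.7 kcal/mol in electronic energy above the separated molecules at M06-2X/6-31G(d)//B3LYP-D3(BJ)/def2-SVP in the gas phase. The fourth brings a barrier that comes to 25.1 kcal/mol in electronic energy above the separated molecules at ωB97X-D/def2-SVP//B3LYP-D3(BJ)/def2-SVP in the gas phase. The series closes with a barrier that comes to 27.1 kcal/mol in electronic energy above the separated molecules at ωB97M-V/def2-TZVP//B3LYP-D3(BJ)/def2-SVP in the gas phase.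

Now the reaction energies, in the same order. The calculation starts from a -15.4 kcal/mol reaction energy in electronic energy between the separate, relaxed molecules of the two sides at B3LYP-D3(BJ)/def2-SVP in the gas phase. The single points open with a -2.6 kcal/mol reaction energy in electronic energy between the separate, relaxed molecules of the two sides at B3LYP/6-31G(d)//B3LYP-D3(BJ)/def2-SVP in the gas phase. Next stands a -17.5 kcal/mol reaction energy in electronic energy between the separate, relaxed molecules of the two sides at PBE0-D3(BJ)/def2-TZVP//B3LYP-D3(BJ)/def2-SVP in the gas phase. The third yields a -19.7 kcal/mol reaction energy in electronic energy between the separate, relaxed molecules of the two sides at M06-2X/6-31G(d)//B3LYP-D3(BJ)/def2-SVP in the gas phase. The fourth brings a -22.2 kcal/mol reaction energy in electronic energy between the separate, relaxed molecules of the two sides at ωB97X-D/def2-SVP//B3LYP-D3(BJ)/def2-SVP in the gas phase. The series closes with a -16.2 kcal/mol reaction energy in electronic energy between the separate, relaxed molecules of the two sides at ωB97M-V/def2-TZVP//B3LYP-D3(BJ)/def2-SVP in the gas phase.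

That leaves your second question, the shifts of the barrier against the level of the geometry, again in the same order. From B3LYP-D3(BJ)/def2-SVP to B3LYP/6-31G(d)//B3LYP-D3(BJ)/def2-SVP the barrier, counted from the separated molecules, rises by 12.1 kcal/mol; both barriers are in electronic energy in the gas phase. For the second single point, from B3LYP-D3(BJ)/def2-SVP to PBE0-D3(BJ)/def2-TZVP//B3LYP-D3(BJ)/def2-SVP the barrier, counted from the separated molecules, rises by 1.5 kcal/mol; both barriers are in electronic energy in the gas phase. For the third, from B3LYP-D3(BJ)/def2-SVP to M06-2X/6-31G(d)//B3LYP-D3(BJ)/def2-SVP the barrier, counted from the separated molecules, rises by 1.8 kcal/mol; both barriers are in electronic energy in the gas phase. For the fourth, from B3LYP-D3(BJ)/def2-SVP to ωB97X-D/def2-SVP//B3LYP-D3(BJ)/def2-SVP the barrier, counted from the separated molecules, rises by 3.2 kcal/mol; both barriers are in electronic energy in the gas phase. For the fifth, from B3LYP-D3(BJ)/def2-SVP to ωB97M-V/def2-TZVP//B3LYP-D3(BJ)/def2-SVP the barrier, counted from the separated molecules, rises by 5.2 kcal/mol; both barriers are in electronic energy in the gas phase.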